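What happens when these two molecules meet, which bonds change, and how high is the barrier?

Let us start from the drawing itself and from the groups around the reacting atoms: `COC(=O)C[C:2]#[N+:1][S-:8].COC(=O)[CH:4]=[CH2:7]>>COC(=O)C[C:2]1=[N:1][S:8][CH2:7][C@H:4]1C(=O)OC`. On the left stands a chain of three atoms, C2, N1 and S8. C2 is joined to N1 by a triple bond, N1 carries a formal positive charge and S8 carries a formal negative charge. S8 is the end of the chain and bears nothing further. On its other side C2 carries a methylene group, and that methylene group carries a methyl ester. The second molecule is methyl acrylate. Its double bond joins C4 to C7. C4 bears one hydrogen and a methyl ester directly, while C7 is a methylene end.

So each molecule offers two ends: C2 and S8 on one side, C4 and C7 on the other. Now read across to the product. C2 is joined to C4, the carbon with the ester group, and S8 is joined to C7, the methylene end. These are the two bonds that form, C2-C4 and S8-C7, and both belong to the same step. C2-N1, a triple bond as drawn, drops to a double bond. C4-C7 drops to a single bond. The formal charges on N1 and S8 are gone in the product as drawn.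

The product holds a ring of five atoms: three carbons, one nitrogen and one sulfur. Walking around it from C2, you pass N1, S8, C7 and C4, then return to C2. The ring carries two ester arms, one directly on C4 and the other on C2 through the methylene group. C4 is drawn there as a stereocentre with one configuration.

No structure was relaxed in a solvent: each number there rests on single points at the gas-phase geometries and is set against the gas phase; energies are electronic, at B3LYP-D3(BJ)/def2-SVP, the barrier counted from the complex of the two partners; 0.5 kcal/mol or less counts as about the same. The calculation gives this step a barrier of 8.0 kcal/mol in the gas phase. In acetonitrile the conductor-like model raises the barrier by 1.0 kcal/mol and SMD raises it by 1.3 kcal/mol. In toluene the conductor-like model raises the barrier by 0.5 kcal/mol and SMD raises it by 1.0 kcal/mol: the first counts as about the same as in the gas phase. Acetonitrile and toluene leave the barrier about where the other does, 0.5 kcal/mol apart, both in the conductor-like model. The charges are IAO charges. The labelled atoms are C2, N1 and S8 of the chain and C4 and C7 of the acrylate: C2-C4 and S8-C7 form, C2-N1 drops to a double bond and C4-C7 drops to a single bond. At the transition state the labelled atoms bear 0.12 e more charge, signs aside, than at the reactant end of the path. Of every 100 steps computed alike whose labelled atoms bear over 0.10 e more charge, signs aside, at the transition state, acetonitrile in the conductor-like model lowers the barrier in 64, leaves it about the same in 20 and raises it in 16: this step is one of the 16 with the higher barrier; in SMD acetonitrile raises this step's barrier.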